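The reaction as drawn is `CC[S-:2].C[C@H:7]([CH3:9])[Br:3]>>CC[SH:2].C[CH:7]=[CH2:9].[Br-:3]`. Sulfur S2 carries the negative charge and an ethyl group. C7 carries Br3, a methyl group and one hydrogen. Beside it stands C9, a methyl end that holds H9.

What must change? The S2-H9 bond forms, the H9-C9 bond breaks, and the C7-Br3 bond breaks. The C9-C7 bond rises to a double bond. As drawn, from left to right, this step is an E2 elimination from an alkyl halide with an anionic base. The saddle point is anti: H9 and Br3 lie on opposite sides of C9-C7.

How hard should this step be? The forecaster reasoned that ethanethiolate would be a soft, rather weak base. It reasoned that sulfur would hold its negative charge comfortably, so that taking a proton from carbon should be costly. The forecaster expected bromide to be an excellent leaving group on a secondary carbon. The forecaster expected the methyl group on C7 to stabilize the partial positive character building there. The forecaster concluded that the weak base should set the height of the barrier. The forecaster expected a negative reaction energy because a thiolate anion would give way to the far more stable bromide anion. It reasoned that a pi bond and a sulfur-hydrogen bond would replace a carbon-hydrogen and a carbon-bromine bond.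

How high is the barrier, then? Unless the sentence names something else, read every energy as electronic energy at ωB97M-V/def2-TZVP on geometries from B3LYP-D3(BJ)/ma-def2-SVP (with p functions on hydrogen) in a conductor-like polarizable continuum model of acetonitrile and every barrier as measured from the separated molecules; the geometries were optimised in that medium too. The calculation finds a barrier that comes to 16.4 kcal/mol above the separated molecules, in electronic energy at ωB97M-V/def2-TZVP//B3LYP-D3(BJ)/ma-def2-SVP (with p functions on hydrogen) in a conductor-like polarizable continuum model of acetonitrile. The blind forecast of 23.0 kcal/mol for the barrier in electronic energy above the separated molecules at ωB97M-V/def2-TZVP//B3LYP-D3(BJ)/ma-def2-SVP (with p functions on hydrogen) in a conductor-like polarizable continuum model of acetonitrile was 6.6 kcal/mol too high.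

Does that number depend on the kind of energy? Zero-point energy gives a barrier that comes to 14.2 kcal/mol above the separated molecules, in electronic energy with zero-point energy at ωB97M-V/def2-TZVP//B3LYP-D3(BJ)/ma-def2-SVP (with p functions on hydrogen) in a conductor-like polarizable continuum model of acetonitrile. Enthalpy comes next, with a barrier that comes to 14.6 kcal/mol above the separated molecules, in enthalpy at ωB97M-V/def2-TZVP//B3LYP-D3(BJ)/ma-def2-SVP (with p functions on hydrogen) in a conductor-like polarizable continuum model of acetonitrile. Harmonic free energy shows a barrier that comes to 23.7 kcal/mol above the separated molecules, in free energy (harmonic, 1 atm) at ωB97M-V/def2-TZVP//B3LYP-D3(BJ)/ma-def2-SVP (with p functions on hydrogen) in a conductor-like polarizable continuum model of acetonitrile. The treatment of low modes after Grimme gives each vibration an entropy between that of a harmonic oscillator and that of a free rotor, closer to the rotor the softer the vibration, while zero-point energy and enthalpy stay harmonic. Free energy with that treatment reaches a barrier that comes to 25.2 kcal/mol above the separated molecules, in free energy (low modes after Grimme, 1 atm) at ωB97M-V/def2-TZVP//B3LYP-D3(BJ)/ma-def2-SVP (with p functions on hydrogen) in a conductor-like polarizable continuum model of acetonitrile. The standard state is the remaining choice. Harmonic free energy in the other standard state shows a barrier that comes to 21.8 kcal/mol above the separated molecules, in free energy (harmonic, 1 M) at ωB97M-V/def2-TZVP//B3LYP-D3(BJ)/ma-def2-SVP (with p functions on hydrogen) in a conductor-like polarizable continuum model of acetonitrile. The low-mode treatment in that state gives a barrier that comes to 23.3 kcal/mol above the separated molecules, in free energy (low modes after Grimme, 1 M) at ωB97M-V/def2-TZVP//B3LYP-D3(BJ)/ma-def2-SVP (with p functions on hydrogen) in a conductor-like polarizable continuum model of acetonitrile.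

Where does the count start? So far it has started from the separated molecules. The two partners also form a complex, and that minimum at the reactant end of the path is a zero of its own. Electronic energy then shows a barrier that comes to 19.8 kcal/mol above the complex of the two partners, in electronic energy at ωB97M-V/def2-TZVP//B3LYP-D3(BJ)/ma-def2-SVP (with p functions on hydrogen) in a conductor-like polarizable continuum model of acetonitrile. Harmonic free energy comes to a barrier that comes to 17.8 kcal/mol above the complex of the two partners, in free energy (harmonic, 1 atm) at ωB97M-V/def2-TZVP//B3LYP-D3(BJ)/ma-def2-SVP (with p functions on hydrogen) in a conductor-like polarizable continuum model of acetonitrile. The low-mode treatment gives a barrier that comes to 17.2 kcal/mol above the complex of the two partners, in free energy (low modes after Grimme, 1 atm) at ωB97M-V/def2-TZVP//B3LYP-D3(BJ)/ma-def2-SVP (with p functions on hydrogen) in a conductor-like polarizable continuum model of acetonitrile. Counted from the complex of the two partners the barrier in electronic energy at B3LYP-D3(BJ)/ma-def2-SVP (with p functions on hydrogen) in a conductor-like polarizable continuum model of acetonitrile is 3.1 kcal/mol higher than counted from the separated molecules. One caution: in a basis of this size each partner borrows the other's basis functions once the two are close, which lowers the complex and the transition state by a few kcal/mol against the separated molecules (basis-set superposition).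

Where does the step lead? The blind forecast of -12.0 kcal/mol for the reaction energy in electronic energy between the separate, relaxed molecules of the two sides at ωB97M-V/def2-TZVP//B3LYP-D3(BJ)/ma-def2-SVP (with p functions on hydrogen) in a conductor-like polarizable continuum model of acetonitrile was 2.8 kcal/mol too high. The step has a reaction energy of -14.8 kcal/mol between the separate, relaxed molecules of the two sides, in electronic energy at ωB97M-V/def2-TZVP//B3LYP-D3(BJ)/ma-def2-SVP (with p functions on hydrogen) in a conductor-like polarizable continuum model of acetonitrile. The path has a reaction energy of -16.4 kcal/mol between the minima at the two ends of the path, in electronic energy at ωB97M-V/def2-TZVP//B3LYP-D3(BJ)/ma-def2-SVP (with p functions on hydrogen) in a conductor-like polarizable continuum model of acetonitrile. The path also shows a reaction energy of -15.6 kcal/mol between the minima at the two ends of the path, in electronic energy at B3LYP-D3(BJ)/ma-def2-SVP (with p functions on hydrogen) in a conductor-like polarizable continuum model of acetonitrile.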